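Two bonds have to break in `O=[N+]([O-])c1cccc([C:2]2=[CH:6][CH:3]=[CH:4][CH2:10][S:8](=O)(=O)[CH2:7]2)c1>>O=[N+]([O-])c1cccc([C:2](/[CH:6]=[CH:3]\[CH:4]=[CH2:10])=[CH2:7])c1.O=[S:8]=O`: C10-S8 and C7-S8.

The step drawn here, read from left to right, is a cheletropic loss of sulfur dioxide from a 2,7-dihydrothiepine 1,1-dioxide to a hexa-1,3,5-triene whose middle double bond is cis along the chain.

What is the molecule on the left? It holds a seven-membered ring of six carbons and one sulfur. S8 carries two oxygen atoms through double bonds, and its ring neighbours are C7 and C10, both methylene carbons. C2 stands next to C7 and bears a phenyl ring, whose nitro group stands meta to that attachment. Of the ring carbons, C2 alone carries no hydrogen; C6, C3 and C4 carry one each. The ring double bonds are C6-C2 and C4-C3, and the single bond C3-C6 links them.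

What stands on the right? There are two separate molecules. One is sulfur dioxide: S8 with its two oxygen atoms, bonded to no carbon. The other is the substituted triene, an open chain of six carbons in the order C7, C2, C6, C3, C4, C10. The phenyl ring hangs on the branch point C2, and C7 and C10 are the two methylene ends.

Which bonds are new? Between atoms, none: each of the five carbon-carbon links of the chain is already present in the ring.

Which links change their order? C2-C7 rises to a double bond, and so do C3-C6 and C10-C4. C6-C2 and C4-C3 each drop to a single bond.

Each reaction energy is taken between the separate, relaxed molecules of the two sides; both levels are run on one set of geometries, from B3LYP-D3(BJ)/def2-SVP; electronic energies in the gas phase are used throughout.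

The reaction energy of this step is 17.1 kcal/mol at B3LYP-D3(BJ)/def2-SVP, 19.2 kcal/mol at B3LYP-D3(BJ)/def2-TZVP: the reaction energy shifts by +2.1 kcal/mol.

Within the class, over 137 counted steps, shifts run from +1.7 kcal/mol to +3.9 kcal/mol in eight cases of ten, with a median of +3.2 kcal/mol; this step, one of those counted, lies inside that span.

On a further step of the class, the estimate of the reaction energy at B3LYP-D3(BJ)/def2-TZVP is the value at B3LYP-D3(BJ)/def2-SVP plus 3.2 kcal/mol; 1.5 kcal/mol is the margin, that span's farthest reach from its median; the margin tells how well the one level can stand in for the other in this class, not how accurate either is.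

Applied to this step, the rule turns 17.1 kcal/mol into 20.3 kcal/mol (plus 3.2 kcal/mol); the value computed at B3LYP-D3(BJ)/def2-TZVP is 19.2 kcal/mol, a gap of 1.1 kcal/mol, inside the margin; if the 3.2 kcal/mol is left out, the gap comes to 2.1 kcal/mol.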